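`COC(=O)[C:3]([C:6](F)=[CH2:9])=[N+:2]=[N-:7]`

C9-N7 is the one bond that has to be made in this reaction: `COC(=O)[C:3]([C:6](F)=[CH2:9])=[N+:2]=[N-:7]>>COC(=O)[C:3]1=[C:6](F)[CH2:9][N:7]=[N:2]1`. The step drawn here, read from left to right, is a 1,5-electrocyclisation of a vinyldiazo compound to a 3H-pyrazole. The starting molecule is a methyl ester whose carbon C3 carries, besides the ester group, the diazo unit of N2 and N7 and a vinyl arm joined through C6. N2 bears the formal positive charge and N7, the chain end, the formal negative one. C6 bears the fluorine, and C9 is the methylene end of its double bond. N7 and C9 are the two ends of the chain, and the new bond joins them. C9-C6 drops to a single bond and C6-C3 rises to a double bond. The carbon-nitrogen link at C3 is drawn double in the starting molecule and single in the product. The product is a neutral five-membered ring closed by C9-N7, with C9 as its methylene carbon between C6 and N7. Gas phase, electronic energies, barriers from the reactant at its lowest located minimum; the geometries come from B3LYP-D3(BJ)/def2-SVP. This step's barrier reads 33.5 kcal/mol at B3LYP-D3(BJ)/def2-SVP and 33.7 kcal/mol at B3LYP-D3(BJ)/def2-TZVP, a move by +0.2 kcal/mol. For that change the class's median is +0.1 kcal/mol over 65 steps computed alike; eight of ten lie between -0.6 kcal/mol and +0.3 kcal/mol; this step lies inside that span. The class's median move is small, +0.1 kcal/mol, so it is the allowance that counts; the barrier at B3LYP-D3(BJ)/def2-TZVP of a next step computed alike is estimated by its barrier at B3LYP-D3(BJ)/def2-SVP with the class's median added, give or take 0.7 kcal/mol: in the class itself that held for eight of ten or more of the steps. Left as it stands, this step's 33.5 kcal/mol at B3LYP-D3(BJ)/def2-SVP lies 0.2 kcal/mol from its barrier at B3LYP-D3(BJ)/def2-TZVP; with the median added the sum reads 33.6 kcal/mol and misses by 0.1 kcal/mol: within the allowance. The 65 steps counted include this step.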